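`C[C-:8]=[NH2+:1].C=NNC[CH3:2]`

Notes to self on this step. C8-H2 and C8-C2 have to form, C2-H2 has to break, and C8-N1 drops to a single bond. One partner is `C[C-:8]=[NH2+:1]`: C8 carries a methyl group and a formal minus charge, and it is doubly bonded to N1, which carries a formal plus charge. The other is `C=NNC[CH3:2]`, and the bond under attack sits in the terminal methyl group of its ethyl chain, where C2 holds H2. The rest of that molecule keeps its bonds as drawn. In the product, `C=NNC[CH2:2][CH:8](C)[NH2:1]`, C8 has four single bonds, to its methyl group, to N1, to the former H2 and to C2, and C2 is now a methylene carbon.

The geometries come from B3LYP-D3(BJ)/def2-SVP: the saddle point and the minima on both sides were optimised there, and each of the other levels is a single point on those structures. At the saddle point, three of the four named atoms form a ring, and a bond that changes lies outside it.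

Open questions for this one saddle point: how high is it at the level of the optimisation, what do the other two levels give, and by how much does each differ from the first number?

What follows is electronic energy at B3LYP-D3(BJ)/def2-SVP in the gas phase wherever nothing else is named, with each barrier counted from the separated molecules. The calculation finds a 21.1 kcal/mol barrier in electronic energy above the separated molecules at B3LYP-D3(BJ)/def2-SVP in the gas phase.

Next comes a 28.0 kcal/mol barrier in electronic energy above the separated molecules at B3LYP/def2-SVP//B3LYP-D3(BJ)/def2-SVP in the gas phase. Last in line, with another functional and another basis set in its name, stands a 30.2 kcal/mol barrier in electronic energy above the separated molecules at ωB97M-V/def2-TZVP//B3LYP-D3(BJ)/def2-SVP in the gas phase.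

Now the differences, in the same order. Going from B3LYP-D3(BJ)/def2-SVP to B3LYP/def2-SVP//B3LYP-D3(BJ)/def2-SVP, in electronic energy in the gas phase, raises the barrier, counted from the separated molecules, by 6.9 kcal/mol. And going from B3LYP-D3(BJ)/def2-SVP to ωB97M-V/def2-TZVP//B3LYP-D3(BJ)/def2-SVP, in electronic energy in the gas phase, raises the barrier, counted from the separated molecules, by 9.1 kcal/mol.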